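A: Here is the step as drawn: `C[Se@:8](=[O:1])[C@@:5]1(C2OCCO2)CCC[CH2:4]1>>C[Se:8][OH:1].C1C[C:5](C2OCCO2)=[CH:4]C1`. The forecaster pictured one pass with no intermediate.

B: What name does the step go by?

A: As drawn, from left to right, this step is a selenoxide syn elimination.

B: Read the drawing for me. What sits on which atom?

A: C5 belongs to a five-membered carbocycle. It carries the selenium and the acetal group, which has a five-membered ring of its own. C4 is its ring neighbour and holds H4. Selenium also carries a methyl group and the oxygen O1. Reading across the arrow, H4-O1 forms, while H4-C4 and C5-Se8 break. C4-C5 rises to a double bond, and Se8-O1 drops to a single bond. The selenium leaves with its methyl group, O1 and H4 in one fragment.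

B: Where did the forecaster begin on the height of the climb?

A: The forecaster reasoned that the selenoxide oxygen was strongly basic and that the selenium-carbon bond was weak.

B: And the carbon that carries the selenium?

A: The forecaster argued that the fully substituted C5 would hold selenium by a long, weak bond. It expected the ring to flatten easily as the new double bond formed. The forecaster thought that H4 lay cis to the selenium and was placed for transfer. The forecaster inferred its barrier from these points.

B: Then the transition state itself?

A: The forecaster reasoned that a step clearly downhill and driven by the weak selenium bond should be balanced at its transition state. It expected the C5-Se8 bond to be stretched beyond its resting length. It expected H4 to have moved toward O1 by then. The forecaster concluded that the transition state would be central.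

B: Each of those now has a number behind it. How high is the climb?

A: On the scale of energies, what follows is free energy (harmonic, 1 atm) at ωB97M-V/def2-TZVP on geometries from B3LYP-D3(BJ)/def2-SVP in the gas phase, with each barrier counted from the minimum at the reactant end of the path, wherever nothing else is named. The calculation gives the step a barrier of 19.7 kcal/mol in free energy (harmonic, 1 atm) above the minimum at the reactant end of the path at ωB97M-V/def2-TZVP//B3LYP-D3(BJ)/def2-SVP in the gas phase. The blind forecast of 21.0 kcal/mol for the barrier in free energy (harmonic, 1 atm) above the minimum at the reactant end of the path at ωB97M-V/def2-TZVP//B3LYP-D3(BJ)/def2-SVP in the gas phase was 1.3 kcal/mol too high, which counts as a hit.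

B: Now the bond that leaves. Where does C5-Se8 stand?

A: The optimised structures give a C5-Se8 distance of 2.06 Å at the reactant end of the path and then a C5-Se8 distance of 2.52 Å at the transition state. The forecast of 2.40 Å for C5-Se8 was 0.12 Å too short, which counts as a hit.

B: And the hydrogen between its two partners?

A: The carbon side has an H4-C4 distance of 1.10 Å at the reactant end of the path and then an H4-C4 distance of 1.32 Å at the transition state. On the oxygen side the transition state has an H4-O1 distance of 1.29 Å. The forecast of 1.35 Å for H4-O1 was 0.06 Å too long, which counts as a hit.

B: How does the charge sit on selenium and oxygen across that stretch?

A: Charges are IAO charges and bond orders are Wiberg bond orders in the IAO basis, at B3LYP-D3(BJ)/def2-SVP. In the calculation the reactant end has Se8 with a charge of 1.05 e at the reactant end of the path and O1 with a charge of -0.88 e. The transition state carries Se8 with a charge of 0.69 e at the transition state and O1 with a charge of -0.72 e.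

B: That leaves the bond orders. What stands at the transition state?

A: The structure carries a bond order of 0.48 for H4-C4 and a bond order of 0.40 for H4-O1. The bond order of C5-Se8 at the transition state, 0.39, is smaller than that of H4-C4, 0.48. Between the two ring carbons stands a bond order of 1.29 for C4-C5 at the transition state.

B: How far has each bond come?

A: H4-O1 has made 47% of its change in bond order. H4-C4 has made 49% of its change in bond order. C5-Se8 has made 49% of its change in bond order. H4-C4 and H4-O1 are about equally far along at the transition state. The three forming and breaking bonds have made 49% of their change in bond order on average at the transition state.

B: And the path as a whole?

A: Along the path the bonds change in one stage. Along the path H4-C4 and H4-O1 change together. The calculation assigns the structure a synchronicity of 0.99 at the transition state. The blind forecast that the transition state would be central holds: the saddle point is central.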